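Look at the two carbons that carry the change in `FC(F)[CH2:9][OH:6].C[CH:4]=[O:8]>>FC(F)[CH:9]=[O:6].C[CH2:4][OH:8]`. C9 bears the oxygen O6 with its hydrogen H6, a hydrogen H9, and a neighbouring carbon with two fluorines on it. C4 bears a methyl group and a double bond to O8. Reading from one side to the other, H9-C9 breaks and H9-C4 forms; O6-H6 breaks and H6-O8 forms. C9-O6 rises to a double bond, and C4-O8 drops to a single bond. The step drawn here, read from left to right, is an uncatalysed transfer of two hydrogens from an alcohol to a carbonyl group.

Two plain questions stand open for anyone planning around this step. How high is the barrier to moving both hydrogens, and how much does that number differ from one level of theory to another? And what does the energy balance between the two sides come to at each level?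

The saddle point and the minima on both sides were optimised at B3LYP-D3(BJ)/def2-SVP. Every other level taken up here is a single point on those geometries. What follows is electronic energy at B3LYP-D3(BJ)/def2-SVP in the gas phase wherever nothing else is named, with each barrier counted from the separated molecules. For this pair of molecules the calculation finds a barrier of 23.6 kcal/mol in electronic energy above the separated molecules at B3LYP-D3(BJ)/def2-SVP in the gas phase. Between the two sides of the drawn equation lies a 9.4 kcal/mol reaction energy in electronic energy between the separate, relaxed molecules of the two sides at B3LYP-D3(BJ)/def2-SVP in the gas phase.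

Now for the other levels, one at a time. The first single point keeps the functional of the geometry and changes the basis set. What number comes out for the same saddle point? The step now shows a barrier of 28.8 kcal/mol in electronic energy above the separated molecules at B3LYP-D3(BJ)/def2-TZVP//B3LYP-D3(BJ)/def2-SVP in the gas phase. Going from B3LYP-D3(BJ)/def2-SVP to B3LYP-D3(BJ)/def2-TZVP//B3LYP-D3(BJ)/def2-SVP, in electronic energy in the gas phase, raises the barrier, counted from the separated molecules, by 5.2 kcal/mol. For the two sides of the equation, the computed figure is a 9.0 kcal/mol reaction energy in electronic energy between the separate, relaxed molecules of the two sides at B3LYP-D3(BJ)/def2-TZVP//B3LYP-D3(BJ)/def2-SVP in the gas phase.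

The next single point has a different functional on the basis set of the geometry. The same saddle point carries a barrier of 21.6 kcal/mol in electronic energy above the separated molecules at PBE0-D3(BJ)/def2-SVP//B3LYP-D3(BJ)/def2-SVP in the gas phase. Going from B3LYP-D3(BJ)/def2-SVP to PBE0-D3(BJ)/def2-SVP//B3LYP-D3(BJ)/def2-SVP, in electronic energy in the gas phase, lowers the barrier, counted from the separated molecules, by 2.0 kcal/mol. The two sides are set apart by a 9.8 kcal/mol reaction energy in electronic energy between the separate, relaxed molecules of the two sides at PBE0-D3(BJ)/def2-SVP//B3LYP-D3(BJ)/def2-SVP in the gas phase.

The single point after that keeps this second functional and changes the basis set. What comes of that change? Here the step has a barrier of 25.7 kcal/mol in electronic energy above the separated molecules at PBE0-D3(BJ)/def2-TZVP//B3LYP-D3(BJ)/def2-SVP in the gas phase. Going from B3LYP-D3(BJ)/def2-SVP to PBE0-D3(BJ)/def2-TZVP//B3LYP-D3(BJ)/def2-SVP, in electronic energy in the gas phase, raises the barrier, counted from the separated molecules, by 2.1 kcal/mol. Across the equation stands a 9.3 kcal/mol reaction energy in electronic energy between the separate, relaxed molecules of the two sides at PBE0-D3(BJ)/def2-TZVP//B3LYP-D3(BJ)/def2-SVP in the gas phase.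

One single point remains, with another functional and another basis set. For this last single point the calculation has a barrier of 32.0 kcal/mol in electronic energy above the separated molecules at M06-2X/6-311+G(d,p)//B3LYP-D3(BJ)/def2-SVP in the gas phase. Going from B3LYP-D3(BJ)/def2-SVP to M06-2X/6-311+G(d,p)//B3LYP-D3(BJ)/def2-SVP, in electronic energy in the gas phase, raises the barrier, counted from the separated molecules, by 8.4 kcal/mol. Between the two sides it puts a 9.8 kcal/mol reaction energy in electronic energy between the separate, relaxed molecules of the two sides at M06-2X/6-311+G(d,p)//B3LYP-D3(BJ)/def2-SVP in the gas phase.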